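The bonds to make and to break are read from the drawn reaction: `C/[N+:2]([CH2-:9])=[CH:6]/C#N.CN(C)[CH:4]=[CH2:8]>>CN(C)[C@@H:4]1[CH2:9][N:2](C)[C@H:6](C#N)[CH2:8]1`. The step drawn here, read from left to right, is a 1,3-dipolar cycloaddition of an azomethine ylide to an alkene. The new bonds are C6-C8 and C9-C4, and no bond breaks outright. The azomethine ylide `[CH2-:9]/[N+:2](C)=[CH:6]\C#N` offers its two end carbons to these bonds: C9 is a methylene carbon carrying the formal negative charge, and C6 bears one hydrogen and the cyano group. Between them stands N2, with the formal positive charge, a methyl group and a double bond to C6. The alkene `[CH2:8]=[CH:4]N(C)C` offers C8, a terminal methylene carbon, and C4, which bears one hydrogen and the dimethylamino group. C8-C4 drops to a single bond. The double bond at N2 becomes single as well, and both formal charges are gone, leaving a neutral amine nitrogen at N2. The product `CN(C)[C@H:4]1[CH2:8][C@@H:6](C#N)[N:2](C)[CH2:9]1` is a five-membered ring of N2, C6, C8, C4 and C9, with stereocentres at C6 and C4. The transition state has the exo shape, its reference group being the dimethylamino group. No structure was relaxed in a solvent model: each such model acts on the gas-phase geometries as they are; the zero of every barrier is the separated molecules; all barriers rest on electronic energies from B3LYP-D3(BJ)/def2-SVP. From the gas phase to a conductor-like polarizable continuum model of acetonitrile this step's barrier goes from 4.5 kcal/mol to 8.6 kcal/mol: the change of medium shifts the barrier by +4.1 kcal/mol. Taking the 112 counted steps of the class together, the same change of medium shifts the barrier by +2.4 kcal/mol in the median, and by +1.7 kcal/mol to +3.5 kcal/mol in eight of ten; this step, itself counted, lies above that span. If a further step of this class is in question, add 2.4 kcal/mol to its barrier in the gas phase to estimate the one in the conductor-like model of acetonitrile, plus or minus 1.1 kcal/mol, the farthest that the span runs from its median; that margin is on the change of medium alone. Carried out on this step, the rule gives 4.5 kcal/mol plus 2.4 kcal/mol, that is 6.9 kcal/mol; in the conductor-like model of acetonitrile the calculation finds 8.6 kcal/mol; the two lie 1.7 kcal/mol apart, outside the margin; had nothing been added, 4.1 kcal/mol would lie between the two.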